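Student: Which atoms react in this step, and what does each of them carry?

Tutor: Start with the groups on the reacting atoms in `O=[C:6]=[CH:3]Br.CC(C)[C:1](C)=[C:4]=O>>CC(C)[C@:1]1(C)[C:6](=O)[C@@H:3](Br)[C:4]1=O`. As drawn, from left to right, this step is a [2+2] cycloaddition of two ketenes to a cyclobutane-1,3-dione. One molecule, `O=[C:6]=[CH:3]Br`, is a ketene whose C3 carries a bromine atom and a hydrogen atom; C6 is its central carbon, double-bonded to oxygen. The other molecule, `C[C:1](=[C:4]=O)C(C)C`, is a ketene whose C1 carries a methyl group and an isopropyl group; C4 is its central carbon, also double-bonded to oxygen. Two bonds form between the molecules. C3-C4 joins the bromine-bearing carbon to the central carbon of the other ketene, and C6-C1 joins the central carbon of the bromine-bearing ketene to the carbon with the methyl and isopropyl groups. C3-C6 drops to a single bond, and C1-C4 drops to a single bond. The product is `CC(C)[C@:1]1(C)[C:6](=O)[C@@H:3](Br)[C:4]1=O`, where C4 and C6 are ketone carbons, each bonded to both C1 and C3.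

Every barrier is taken from the separated molecules; the structures are the gas-phase ones throughout, and a solvent model is laid on them in single-point calculations; one level serves throughout, B3LYP-D3(BJ)/def2-SVP, and the energies are electronic. The barrier of this step is 18.2 kcal/mol in the gas phase, 16.5 kcal/mol in a conductor-like polarizable continuum model of toluene: the change of medium shifts the barrier by -1.7 kcal/mol. Across the 51 steps counted in this class, the shift of the barrier has -2.5 kcal/mol as its median and -3.5 kcal/mol to -1.7 kcal/mol as the span of eight in ten; this step belongs to those counted and lies at the upper edge of that span. When a further step of the class is taken up, take 2.5 kcal/mol off the value in the gas phase, and the result estimates that step's barrier in the conductor-like model of toluene, the margin being 1.0 kcal/mol, the span's greatest distance from the median; the margin tells how well the one medium's barrier can stand in for the other's, nothing on the continuum model's accuracy. For the step at hand, 18.2 kcal/mol less 2.5 kcal/mol gives 15.7 kcal/mol; the calculation in the conductor-like model of toluene gives 16.5 kcal/mol, and that leaves 0.8 kcal/mol, inside the margin; had nothing been taken off, 1.7 kcal/mol would lie between the two.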